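The part that moves in each of these molecules is the single bond from a carbonyl carbon to an amide nitrogen, the nitrogen that also carries a ring. Each shows a turn around the bond from carbon to nitrogen of an N-aryl amide. All the numbers in this note come from one source, and I name it here at the outset. The source of both geometries and energies is the neural network potential OrbMol v2.

Start with `CCC[CH2:1][N:2]([C:3]([CH:4]1CCCCCC1)=[O:6])[c:5]1nc(C)co1`, compound P, a tertiary amide with its axis at C3-N2. The carbonyl carbon C3 holds O6 and, through C4, a cycloheptane ring. The nitrogen N2 holds a butyl chain through C1 and, through C5, an oxazole ring with a methyl group on it. In the first minimum C1 of compound P stands on the side of O6, and in the second minimum C5 does. A turn about C3-C4 of compound P comes with the motion, and the group joined through N2-C5 of compound P turns as well. C3-N2 of compound P is 1.39 Å in the first minimum, 1.46 Å in the transition state and 1.39 Å in the second minimum.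

Then comes `COc1cc[c:7]([N:9]([CH3:8])[C:10]([c:11]2nc(Cl)c(Cl)c(Cl)c2Cl)=[O:12])cc1OC`, compound Q, another tertiary amide, with its axis at C10-N9. The carbonyl carbon C10 holds O12 and, through C11, a pyridine ring in which every remaining ring carbon bears chlorine. The nitrogen N9 holds the methyl group C8 and, through C7, a dimethoxyphenyl ring. In the first minimum C8 of compound Q stands on the side of O12, and in the second minimum C7 does. A turn about C7-N9 of compound Q comes with the motion, and a turn about C10-C11 of compound Q comes with the motion. C10-N9 of compound Q goes from 1.36 Å in the first minimum to 1.43 Å in the transition structure and to 1.36 Å in the second minimum.

Last is `Nc1nccc[c:18]1[NH:13][C:17]([c:15]1ccnc(NC(=O)C2CC2)c1)=[O:16]`, compound R, a secondary amide with its axis at C17-N13. The carbonyl carbon C17 holds O16 and, through C15, a pyridine ring with a cyclopropane carboxamide on the carbon beside its ring nitrogen. The nitrogen N13 holds H13 and, through C18, another pyridine ring, with an amino group on the carbon next to C18. C18 and H13 of compound R trade places: C18 is on the side of O16 in the first minimum, H13 in the second minimum. C18-N13 of compound R turns as well on the way, and a turn about C17-C15 of compound R comes with the motion. At the saddle point C17-N13 of compound R comes to 1.43 Å; it is 1.36 Å in the first minimum and 1.37 Å in the second minimum.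

How do the barriers rank across these molecules? The comparison needs a common zero point for each of them. Counting starts at the first minimum, with gas-phase electronic energy. Reading down the list, I get a climb of 10.3 kcal/mol to the saddle point for compound P and a 21.3 kcal/mol barrier for compound Q. The list ends with a climb of 15.5 kcal/mol to the saddle point for compound R. Each barrier comes from one starting conformer only. The step of compound P ends 2.9 kcal/mol above its start, and the end of compound Q lies 5.5 kcal/mol above the start. The end minus the start of compound R comes to 0.9 kcal/mol, and the two count as level. A single way over the top was located in each molecule, and more may exist.

Look also at the outer ends of these frames: the cycloheptane ring, the chlorinated pyridine and the cyclopropane group all sit on different scaffolds. The molecules differ in more than the groups beside the axis. For anyone asking what the energies stand on, a line of background belongs here. OrbMol v2 was fitted to ωB97M-V with def2-TZVPD. That leaves the answer to my question. The barriers rise in the order compound P, compound R, compound Q.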